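How high is the barrier for this step, `CC(=O)OC[C:4]1=[CH:7][C@H:1](C)[S:9](=O)(=O)[CH2:2]1>>CC(=O)OC[C:4](/[CH:7]=[CH:1]/C)=[CH2:2].O=[S:9]=O`, and what happens to the atoms on the way?

Start with the groups around the ring. The reactant `CC(=O)OC[C:4]1=[CH:7][C@H:1](C)[S:9](=O)(=O)[CH2:2]1` is a five-membered ring made of S9, C1, C7, C4 and C2. S9 is a sulfone sulfur: it carries two oxygens and is bonded to two ring carbons, C1 and C2. C1 bears a methyl group and one hydrogen, and it is the stereocentre of the molecule. C2 is a methylene group between S9 and C4. C4 and C7 share the one carbon-carbon double bond of the ring. C7 bears a hydrogen, and C4 bears the acetoxymethyl group, a methylene linked through oxygen to an acetyl group. The atoms of that ester group carry no labels, and the group stands unchanged on both sides of the reaction.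

Now read the right-hand side. S9 stands there with its two oxygens as sulfur dioxide, `O=[S:9]=O`, so C1-S9 breaks and C2-S9 breaks. The remaining product is the diene `[CH2:2]=[C:4](/[CH:7]=[CH:1]/C)COC(C)=O`, in which C2, C4, C7 and C1 form an open chain. C2 is now a methylene end doubly bonded to C4. C1 keeps its methyl group and is doubly bonded to C7, with the methyl group and C4 drawn trans across that bond. The stereocentre at C1 is gone. C4 and C7, doubly bonded in the ring, are joined by a single bond in the diene. Every bond of the ring changes: two break and three change order.

Energies are electronic, at B3LYP-D3(BJ)/def2-SVP; the barrier is counted from the minimum at the reactant end of the path; each number in a solvent rests on single points at the gas-phase geometries and is set against the gas phase; 0.5 kcal/mol or less counts as about the same. The calculation gives this step a barrier of 16.1 kcal/mol in the gas phase. In the conductor-like model acetonitrile raises the barrier by 2.4 kcal/mol and toluene raises it by 1.5 kcal/mol. In SMD acetonitrile raises the barrier by 2.4 kcal/mol and toluene raises it by 1.4 kcal/mol. For each solvent the two continuum models, the conductor-like one and SMD, give barriers within 0.5 kcal/mol of each other. Charges are IAO charges. The labelled atoms are C1, C2, C4, C7 and S9 of the ring as drawn: C1-S9 and C2-S9 break, C1-C7 rises to a double bond, C4-C2 rises to a double bond, and C7-C4 drops to a single bond. The labelled atoms bear 0.62 e less charge, whatever its sign, at the transition state than at the reactant end of the path. Take 100 steps computed alike whose labelled atoms bear over 0.10 e less charge, signs aside, at the transition state: acetonitrile in the conductor-like model lowers the barrier in 31 of them, leaves it about the same in 36 and raises it in 33; this step is among the 33 with the higher barrier; in SMD acetonitrile raises this step's barrier. With the geometries unchanged, a better level, ωB97M-V/def2-TZVP, gives this step a gas-phase barrier of 30.8 kcal/mol.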